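`[H]/N=C1/C[C@@:4]2(C)[CH-:5][N@@H+:8]12`

The bonds to be made and broken in this step lie among N8, C4 and C5, with N8-C4 and C4-C5 the two that the drawing changes: `[H]/N=C1/C[C@@:4]2(C)[CH-:5][N@@H+:8]12>>[H]/N=C1/C[C:4](C)=[CH:5][NH:8]1`. In this step, as in every member of its class, a carbon-nitrogen bond breaks and a carbon-carbon single bond becomes a double bond; the members are steps that start from one molecule, all from a public data set and recomputed here. For the class it counts which bonds change and which of them share an atom, nothing else in the molecule; no member has more than 10 non-hydrogen atoms.

What is the reactant? It is a fused bicycle. A three-membered ring of N8, C4 and C5 shares its edge N8-C4 with a four-membered ring, which runs from N8 through C4 and a methylene carbon to a carbon bearing an exocyclic imine group. N8 is bonded to three carbons and one hydrogen and bears the formal positive charge. C5 carries one hydrogen and the formal negative charge. C4 carries a methyl group and has no hydrogen.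

What does the step make? N8-C4 breaks, and the two rings become a single five-membered ring of N8, C5, C4, the methylene carbon and the imine carbon. C4-C5 rises to a double bond, and C4 is now bonded to three carbons. C5 no longer bears a charge, and N8, with two carbons and one hydrogen, is a neutral ring nitrogen.

On geometries from B3LYP-D3(BJ)/def2-SVP throughout: electronic energies in the gas phase, with barriers from the minimum at the reactant end of the path.

The barrier of this step: 5.7 kcal/mol at B3LYP-D3(BJ)/def2-SVP; 7.0 kcal/mol at ωB97M-V/def2-TZVP; the move, +1.3 kcal/mol. For that change the class's median is +2.2 kcal/mol over 87 steps computed alike; eight of ten lie between +0.6 kcal/mol and +4.3 kcal/mol; this step lies inside that span. To estimate the barrier at ωB97M-V/def2-TZVP of a next step computed alike, take its barrier at B3LYP-D3(BJ)/def2-SVP, add the median of the class and keep 2.1 kcal/mol as allowance; eight of ten or more of the counted steps lay inside. With nothing added this step's barriers at B3LYP-D3(BJ)/def2-SVP and at ωB97M-V/def2-TZVP lie 1.3 kcal/mol apart; the class's median added gives a sum of 7.9 kcal/mol, 0.9 kcal/mol away: within the allowance. This step belongs to the 87 steps counted.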